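Question: how does `[H]/N=C(/C)C#CCN` split into `[CH-]=[NH2+]` and `[H]/N=C(/C)C#C`, where on the path does the transition state lie, and in what sequence do the bonds change?

Read the structures as drawn. The labelled reaction is `[H]/N=C(/C)C#[C:2][CH2:9][NH2:6]>>[NH2+:6]=[CH-:9].[H]/N=C(/C)C#[CH:2]`. C9 is a methylene carbon that carries the amino nitrogen N6, the hydrogen H9 and one further hydrogen, and it is bonded to the alkyne carbon C2. On the other side of the triple bond sits an imine carbon with a methyl group. To reach the products, C9-C2 breaks and C9-H9 breaks, while C2-H9 forms. The alkyne thereby becomes terminal, and C9 leaves with N6 and one hydrogen as a one-carbon fragment drawn with a positive formal charge on N6 and a negative one on C9. C9, C2 and H9 make up a three-membered ring of reacting atoms, and C9-N6 lies outside it.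

What would one expect from the structures alone? The forecaster reasoned that cutting a carbon-carbon single bond and leaving a carbene fragment should cost much energy, so that the transition state should be late. It expected a high barrier on the same grounds. The forecaster pictured the hydrogen loosening from C9 and bridging the two carbons before settling on C2, so that C9-H9 would change before C2-H9. It thought that the carbon-carbon cleavage would wait until the hydrogen had essentially arrived, and that the path would therefore run in two stages through one transition state.

Now follow the computed path from the reactant end. Two conventions come in here: energies are given in electronic energy at B3LYP-D3(BJ)/def2-SVP in the gas phase, unless something else is named, and a barrier is counted from the minimum at the reactant end of the path, and by bond order is meant the Wiberg bond order in the IAO basis. Look at the three ring atoms near the start of the stretch: at 2% of the stretch of the path in which the bonds change the electronic energy at B3LYP-D3(BJ)/def2-SVP in the gas phase is 27.7 kcal/mol above the minimum at the reactant end of the path, with C2-H9 at 2.34 Å (bond order 0.00), C9-H9 at 1.09 Å (0.95), C9-C2 at 1.84 Å (0.85). The next thing to watch is the position of H9 between the two carbons, together with the distance between C9 and C2, at the top of the profile. There, at 76% of that stretch the energy is 74.6 kcal/mol, with C2-H9 at 1.54 Å (bond order 0.29), C9-H9 at 1.21 Å (0.64), C9-C2 at 2.48 Å (0.34). Where does the saddle point lie? In the calculation, the transition state comes at 76% of the stretch of the path in which the bonds change.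

Which bond goes first? The carbon-carbon bond can be set against each of the two bonds to hydrogen. Along the path C9-C2 changes before C9-H9, and along the path C2-H9 lags behind C9-C2. The forecast that the carbon-carbon cleavage would wait for the hydrogen to arrive therefore does not hold. For the two bonds to H9 themselves, the blind forecast that C9-H9 would change before C2-H9 along the path does not hold: along the path C2-H9 and C9-H9 change together. On the number of stages, the forecast that the path would run in two stages does not hold: the path has a single stage. The forecast that the transition state would be late does not hold: judged by how far the bond changes have come, the transition state is central.

How high is the climb? The path's own profile yields a 74.6 kcal/mol barrier in electronic energy above the minimum at the reactant end of the path at B3LYP-D3(BJ)/def2-SVP in the gas phase. Single-point energies on the same geometries give a 78.4 kcal/mol barrier in electronic energy above the minimum at the reactant end of the path at ωB97M-V/def2-TZVP//B3LYP-D3(BJ)/def2-SVP in the gas phase. Concerning the height, the blind forecast of 65.0 kcal/mol for the barrier in electronic energy above the minimum at the reactant end of the path at B3LYP-D3(BJ)/def2-SVP in the gas phase lies 9.6 kcal/mol under the calculated value.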